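`COC(=O)[C:6](C#N)=[N+:9]=[N-:8].CC(=O)O[CH:1]=[CH2:2]`

Let me name the bonds. C6-C2 forms. N8-C1 forms. Those are the two new bonds, and everything else hangs on them.

Now the molecules. One partner is `COC(=O)[C:6](C#N)=[N+:9]=[N-:8]`. C6 carries a methyl ester group and a cyano group, and it is joined to N9, which is joined to the terminal N8. As drawn, N9 has the positive formal charge and N8 the negative one. The other partner is `CC(=O)O[CH:1]=[CH2:2]`. C1 bears the acetoxy group. C2 is the methylene end of the alkene.

I connect them. C6 goes to C2, N8 goes to C1. The ring atoms are then C6, N9, N8, C1 and C2, so the product `COC(=O)[C@:6]1(C#N)[N:9]=[N:8][C@H:1](OC(C)=O)[CH2:2]1` holds a five-membered ring. In it, C6-N9 drops to a single bond. C2-C1 drops to a single bond as well. The formal charges on the two nitrogens are gone in the product as drawn. C6 and C1 are both stereocentres now.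

The whole change on one line: `COC(=O)[C:6](C#N)=[N+:9]=[N-:8].CC(=O)O[CH:1]=[CH2:2]>>COC(=O)[C@:6]1(C#N)[N:9]=[N:8][C@H:1](OC(C)=O)[CH2:2]1`.

What is still open? How many stages does the path have? Where on it does the transition state lie? How high is it? And where do the two new bonds stand at each point I look at?

I need conventions before any number. On the bonds, by bond order is meant the Wiberg bond order in the IAO basis. On the energies, what follows is electronic energy at B3LYP-D3(BJ)/def2-SVP in the gas phase wherever nothing else is named, with each barrier counted from the complex of the two partners.

I settle the form of the path. In the calculation, the path runs in one stage. The reacting atoms form a ring of five atoms at the transition state, and there the carbonyl group of the methyl ester is s-trans to the C6-N9 bond.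

Now I walk from the reactant end. I watch two distances, C6 to C2 and N8 to C1, and the energy beside them. Near the start of the stretch, at 2% of the stretch of the path in which the bonds change the electronic energy at B3LYP-D3(BJ)/def2-SVP in the gas phase is 12.6 kcal/mol above the complex of the two partners, with C6-C2 at 2.60 Å (bond order 0.05), N8-C1 at 2.56 Å (0.05).

Next I want the top of the path. I keep my eye on the same two contacts and on their bond orders. Where is the top? The computed path says that the transition state lies at 42% of the stretch of the path in which the bonds change. I look at the molecule there: at 42% of the stretch of the path in which the bonds change the electronic energy at B3LYP-D3(BJ)/def2-SVP in the gas phase is 24.0 kcal/mol above the complex of the two partners, with C6-C2 at 2.19 Å (bond order 0.37), N8-C1 at 2.17 Å (0.35).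

How does that position rate? On that count, judged by how far the bond changes have come, the transition state is early.

What about the progress of each new bond by itself? For the carbon-carbon contact, C6-C2 is half changed at 50% of the stretch of the path in which the bonds change. For the nitrogen-carbon contact, N8-C1 is half changed at 52% of that stretch.

The height remains. The path itself has a 24.0 kcal/mol barrier in electronic energy above the complex of the two partners at B3LYP-D3(BJ)/def2-SVP in the gas phase. On the same geometries, the second treatment yields a 25.4 kcal/mol barrier in electronic energy above the complex of the two partners at ωB97M-V/def2-TZVP//B3LYP-D3(BJ)/def2-SVP in the gas phase.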